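The five-membered ring of `Br[c:2]1[cH:4][cH:1]o[cH:9]1` holds one oxygen, flanked by C1 and C9, each of which carries a hydrogen. Bromine sits on C2, next to C9, and C4 lies between C2 and C1. In `O=C1C=CC(=O)[C:5](F)=[CH:7]1` the reacting pair is C7 and C5, each attached to a carbonyl carbon of the six-membered ring; C5 bears fluorine and C7 a hydrogen. In the product `O=C1C=CC(=O)[C@:5]2(F)[C@@H:9]3O[C@@H:1]([CH:4]=[C:2]3Br)[C@H:7]12` C1-C7 forms and C9-C5 forms. C4-C2 rises to a double bond, while C7-C5 drops to a single bond. The oxygen then bridges C1 and C9, and C5 carries four substituents other than hydrogen. The reacting atoms form a ring of six at the transition state, and the path treated is the exo one.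

The forecaster reasoned that the two carbonyl groups beside C7 and C5 should make this double bond a good acceptor of electrons. It thought that fluorine would add to this by induction, and that its lone pairs would push back slightly. Bromine was expected to weaken the donor ability of the five-membered ring a little, which should cost something in the barrier. The forecaster argued that this ring would have to give up its cyclic stabilisation on the way to the product. From this it expected a barrier in the middle of what such cycloadditions show. It also expected a reaction energy that would be mildly negative.

A convention is needed before any energy is quoted: unless something else is named, an energy here is an electronic energy at ωB97M-V/def2-TZVP on geometries from B3LYP-D3(BJ)/def2-SVP in the gas phase, and a barrier is counted from the separated molecules. For this saddle point the calculation gives a barrier in electronic energy above the separated molecules at ωB97M-V/def2-TZVP//B3LYP-D3(BJ)/def2-SVP in the gas phase that comes to 17.3 kcal/mol. The blind forecast of 17.5 kcal/mol for the barrier in electronic energy above the separated molecules at ωB97M-V/def2-TZVP//B3LYP-D3(BJ)/def2-SVP in the gas phase came out 0.2 kcal/mol too high, which counts as a hit. Across the whole step the computed result is a reaction energy in electronic energy between the separate, relaxed molecules of the two sides at ωB97M-V/def2-TZVP//B3LYP-D3(BJ)/def2-SVP in the gas phase that comes to -12.0 kcal/mol. On the energy of reaction, the blind forecast of -9.0 kcal/mol for the reaction energy in electronic energy between the separate, relaxed molecules of the two sides at ωB97M-V/def2-TZVP//B3LYP-D3(BJ)/def2-SVP in the gas phase came out 3.0 kcal/mol too high.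

From where else can the count begin? With the second starting point one obtains a barrier in electronic energy above the complex of the two partners at ωB97M-V/def2-TZVP//B3LYP-D3(BJ)/def2-SVP in the gas phase that comes to 23.7 kcal/mol. At the level of the geometries, counted from the complex of the two partners the barrier in electronic energy at B3LYP-D3(BJ)/def2-SVP in the gas phase is 8.9 kcal/mol higher than counted from the separated molecules. One caution: in a basis of this size each partner borrows the other's basis functions once the two are close, which lowers the complex and the transition state by a few kcal/mol against the separated molecules (basis-set superposition).

Next comes the level of theory, with the geometries left untouched: keeping the structures of the saddle point and of the minima on both sides as B3LYP-D3(BJ)/def2-SVP gave them, the barrier in electronic energy above the separated molecules in the gas phase is 14.6 kcal/mol at B3LYP-D3(BJ)/def2-SVP, 19.0 kcal/mol at B3LYP-D3(BJ)/def2-TZVP, 18.4 kcal/mol at M06-2X/def2-TZVP and 17.3 kcal/mol at ωB97M-V/def2-TZVP. Against the geometry's own level, going from B3LYP-D3(BJ)/def2-SVP to B3LYP-D3(BJ)/def2-TZVP//B3LYP-D3(BJ)/def2-SVP, in electronic energy in the gas phase, raises the barrier, counted from the separated molecules, by 4.4 kcal/mol. Likewise, going from B3LYP-D3(BJ)/def2-SVP to M06-2X/def2-TZVP//B3LYP-D3(BJ)/def2-SVP, in electronic energy in the gas phase, raises the barrier, counted from the separated molecules, by 3.7 kcal/mol.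

The medium is treated through continuum models. For acetonitrile, going from the gas phase to the SMD (solvation model based on density) continuum model of acetonitrile at B3LYP-D3(BJ)/def2-SVP, in electronic energy, moves the barrier, counted from the separated molecules, by 0.8 kcal/mol, which counts as about the same. For toluene, going from the gas phase to the SMD (solvation model based on density) continuum model of toluene at B3LYP-D3(BJ)/def2-SVP, in electronic energy, moves the barrier, counted from the separated molecules, by 0.2 kcal/mol, which counts as about the same.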